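`C=CC[N+:8](=[CH2:7])[O-:5].O=C[CH:1]=[CH2:6]`

I start with the ring of reacting atoms at the saddle point. It has five members: O5, N8, C7, C6, C1. Three of them come from `C=CC[N+:8](=[CH2:7])[O-:5]`, where O5 carries the negative formal charge, N8 the positive one, and C7 is a methylene end doubly bonded to N8. The other two come from `O=C[CH:1]=[CH2:6]`, where C1 bears the aldehyde group and C6 is the free methylene end.

Now I link them. C7-C6 forms. O5-C1 forms. Those are the two new bonds. In the drawing, C7-N8 drops to a single bond, and C6-C1 drops to a single bond as well. The formal charges on N8 and O5 are gone in the product `C=CC[N:8]1[CH2:7][CH2:6][C@H:1](C=O)[O:5]1`. The allyl group stays on N8 and the aldehyde group stays on C1, next to O5. The sense of approach is exo, with the aldehyde partner s-cis.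

That settles the connectivity. The saddle point and the minima on both sides were optimised at B3LYP-D3(BJ)/def2-SVP; every other level is a single point on those geometries.

What remains open? How high is the climb from the two free molecules? How far does the answer depend on the level that is named with it?

I fix the convention before any energy: energies are given in electronic energy at B3LYP-D3(BJ)/def2-SVP in the gas phase, unless something else is named, and a barrier is counted from the separated molecules. At the geometry's own level I find a 0.7 kcal/mol barrier in electronic energy above the separated molecules at B3LYP-D3(BJ)/def2-SVP in the gas phase. The product side comes with a reaction energy in electronic energy between the separate, relaxed molecules of the two sides at B3LYP-D3(BJ)/def2-SVP in the gas phase that comes to -29.7 kcal/mol.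

Next level, next name. Here the saddle point has a 2.6 kcal/mol barrier in electronic energy above the separated molecules at M06-2X/6-31G(d)//B3LYP-D3(BJ)/def2-SVP in the gas phase. As for the shift, set against B3LYP-D3(BJ)/def2-SVP, M06-2X/6-31G(d)//B3LYP-D3(BJ)/def2-SVP raises the barrier, counted from the separated molecules, by 1.9 kcal/mol, both in electronic energy in the gas phase. The ring closure itself carries a reaction energy in electronic energy between the separate, relaxed molecules of the two sides at M06-2X/6-31G(d)//B3LYP-D3(BJ)/def2-SVP in the gas phase that comes to -40.8 kcal/mol.

One level is left. The single points yield a 3.5 kcal/mol barrier in electronic energy above the separated molecules at PBE0-D3(BJ)/def2-TZVP//B3LYP-D3(BJ)/def2-SVP in the gas phase. For the two sides of the step I note a reaction energy in electronic energy between the separate, relaxed molecules of the two sides at PBE0-D3(BJ)/def2-TZVP//B3LYP-D3(BJ)/def2-SVP in the gas phase that comes to -31.9 kcal/mol. And the shift: set against B3LYP-D3(BJ)/def2-SVP, PBE0-D3(BJ)/def2-TZVP//B3LYP-D3(BJ)/def2-SVP raises the barrier, counted from the separated molecules, by 2.8 kcal/mol, both in electronic energy in the gas phase.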